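What could the forecaster see, and what could it not see? It had the two structures, the bonds that change, the level and the medium. It had no energy, no length and no bond order from the calculation.

The step as drawn is `C/[C:9](C1OCCO1)=[S+:2]\[O-:5].[CH:1]#[CH:7]>>C[C@:9]1(C2OCCO2)[S:2][O:5][CH:7]=[CH:1]1`. As drawn, from left to right, this step is a 1,3-dipolar cycloaddition of a sulfine (a thiocarbonyl oxide) to an alkyne. Partner A is `C/[C:9](=[S+:2]\[O-:5])C1OCCO1`, which bears S2, O5 and C9, and partner B is `[CH:1]#[CH:7]`, which bears C1 and C7. In the drawing, C9 bears a methyl group and a dioxolane ring and is doubly bonded to S2, which carries a positive charge. S2 is joined to O5, which carries the negative charge. C9-C1 and O5-C7 form, C9-S2 drops to a single bond, and C1-C7 drops from a triple to a double bond. The five-membered ring of the product holds C9, S2, O5, C7 and C1.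

How high should the barrier be? The forecaster reasoned that acetylene would be a poor partner, with no activating group and strong pi bonds. The sulfine was thought to be a weak dipole. From these points the forecaster inferred its figure for the climb above the complex.

How long should the two forming bonds be at the saddle point? The small oxygen end should be strongly nucleophilic, so O5-C7 should be the shorter of the two. The forecaster reasoned that C9-C1 would be the longer, since C9 would turn into a quaternary centre.

And where should the saddle point lie along the path? The forecaster judged the reaction to be exothermic and the partners poor, and it concluded that the transition state would be central.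

Now the calculation, and first the height of the climb. The path runs in one stage, over a saddle point with a single imaginary frequency of 464i cm-1. Barriers are counted from the complex of the two partners; unless something else is named they are given in electronic energy, in the gas phase, at ωB97M-V/def2-TZVP//B3LYP-D3(BJ)/def2-SVP. On the geometries optimised at B3LYP-D3(BJ)/def2-SVP, the saddle point's and those of the minima on both sides, the barrier in electronic energy above the complex of the two partners in the gas phase comes to 21.8 kcal/mol at B3LYP-D3(BJ)/def2-SVP, 24.6 kcal/mol at B3LYP/6-31G(d), 20.8 kcal/mol at B3LYP-D3(BJ)/6-31G(d), 27.5 kcal/mol at ωB97X-D/6-311+G(d,p) and 29.1 kcal/mol at ωB97M-V/def2-TZVP. The blind forecast of 22.0 kcal/mol for the barrier in electronic energy above the complex of the two partners at ωB97M-V/def2-TZVP//B3LYP-D3(BJ)/def2-SVP in the gas phase was 7.1 kcal/mol too low.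

What lies on the other side of the saddle point? The product stands at the end of the path, with a reaction energy in electronic energy between the minima at the two ends of the path at ωB97M-V/def2-TZVP//B3LYP-D3(BJ)/def2-SVP in the gas phase that comes to -48.2 kcal/mol.

What does the approach cost each partner? The electronic distortion energy of partner B at B3LYP-D3(BJ)/def2-SVP in the gas phase, 8.3 kcal/mol, is smaller than that of partner A, 16.2 kcal/mol. Against that cost stands an electronic interaction energy of -9.7 kcal/mol between the two distorted partners at the transition state at B3LYP-D3(BJ)/def2-SVP in the gas phase. For the frontier orbitals of the two partners, the gap from the HOMO of partner B to the LUMO of partner A at B3LYP-D3(BJ)/def2-SVP, 6.0 eV, is smaller than the gap from the HOMO of partner A to the LUMO of partner B at B3LYP-D3(BJ)/def2-SVP, 7.6 eV.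

Next come the two new bonds in the optimised saddle point. The structure has a C9-C1 distance of 2.17 Å at the transition state. The forecast of 2.32 Å for C9-C1 was 0.15 Å too long, which counts as a hit. The same structure has an O5-C7 distance of 2.19 Å. The forecast of 2.02 Å for O5-C7 was 0.17 Å too short. The finished ring has a C9-C1 distance of 1.51 Å at the product end of the path and an O5-C7 distance of 1.35 Å. In the motion across the saddle point, C9-C1 makes up 55% of the stretching of the two forming bonds in the imaginary mode, and O5-C7 makes up 45% of the stretching of the two forming bonds in the imaginary mode.

How far have the bonds come at that point? The charges are IAO charges and the bond orders are of Wiberg's kind, in the IAO basis, at B3LYP-D3(BJ)/def2-SVP. The bond order of O5-C7 at the transition state, 0.30, is smaller than that of C9-C1, 0.36. Among the bonds already drawn in the partners, the structure has C9-S2 with a bond order of 1.28 at the transition state, C1-C7 with a bond order of 2.54 and S2-O5 with a bond order of 1.16. C9-C1 has made 36% of its change in bond order, and O5-C7 has made 26% of its change in bond order. The two forming bonds have made 31% of their change in bond order on average, and the calculation adds a synchronicity of 0.84 at the transition state.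

So where on the path does the saddle point lie? The blind forecast that the transition state would be central does not hold: the saddle point is early.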